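`C[NH:8][C:1]1(NN)[NH:5][CH:2]1N`

The ring of atoms in which the bonds change holds four atoms at the saddle point, C1, N8, C2 and N5, in the step `C[NH:8][C:1]1(NN)[NH:5][CH:2]1N>>[H]/[N:5]=[C:1](/NN)[CH:2](N)[NH:8]C`. In this step a carbon-nitrogen bond forms, two carbon-nitrogen bonds break and a carbon-nitrogen single bond becomes a double bond; the steps of its class, steps that start from one molecule, taken from a public data set and computed anew, all share this pattern of bonds between the same elements. The class takes in which changing bonds share an atom and leaves out all else in a structure; in size the members go up to 10 non-hydrogen atoms. The reactant is a neutral aziridine: a three-membered ring of C1, C2 and N5, with one hydrogen on N5. C1 carries no hydrogen; outside the ring it bears a methylamino group, joined through N8, and a hydrazinyl group. C2 carries one hydrogen and an amino group. C1 has three nitrogens attached and C2 has two. N8 stands on C1, and C2 is the next atom along the ring. N8-C1 breaks and C2-N8 forms, so the methylamino group ends up on C2. In the same step C2-N5 breaks, which opens the ring, and C1-N5 rises to a double bond. The product is an open chain, also neutral. C1 now bears two nitrogens, the doubly bonded N5 with its hydrogen and the hydrazinyl nitrogen, and C2 bears two as well, its amino nitrogen and N8. In this class one molecule passes through the saddle point; level, geometries and harmonic frequencies: B3LYP-D3(BJ)/def2-SVP, gas phase; both barriers count from the minimum at the reactant end of the path. Zero-point energy is what a molecule's vibrations keep at absolute zero; a barrier takes in its change from starting point to saddle point. This step's barrier goes from 41.4 kcal/mol in electronic energy to 38.7 kcal/mol with zero-point energy: by -2.7 kcal/mol. The class is counted over 156 steps: their median correction is -2.5 kcal/mol, and four in five of them fall between -3.6 kcal/mol and -1.6 kcal/mol; the step told here lies inside that range. Taking 2.5 kcal/mol off the electronic barrier of each of these steps gave the one with zero-point energy to within 1.1 kcal/mol in at least four cases in five: the margin to keep. For this step the median correction gives 38.9 kcal/mol, the computed barrier 38.7 kcal/mol: a gap of 0.2 kcal/mol, inside the margin.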